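`N[C:7](=[CH2:8])/[CH:5]=[CH:4]/N`

One bond has to be made, C4-C8, and none has to be broken outright. In the open-chain reactant `N[C:7](=[CH2:8])/[CH:5]=[CH:4]/N` the carbon chain runs from the methylene carbon C8 through C7 and C5 to C4. C7 carries one amino group and C4 carries the other. C8 and C4 are the two ends of this chain, so joining them closes a ring of four carbon atoms, the product `N[C:7]1=[CH:5][CH:4](N)[CH2:8]1`. The drawn structures show what goes with the closure. C7-C8 drops to a single bond. C5-C4 drops to a single bond. C7-C5 rises to a double bond. In the product C4 is a saturated carbon that still bears its amino group, and C8 remains a methylene carbon, now bonded to both C7 and C4. All four changes belong to the same step, and at the saddle point the reacting atoms C4, C5, C7 and C8 form a ring of four atoms.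

The saddle point and the minima on both sides of it were optimised at B3LYP-D3(BJ)/def2-SVP in the gas phase; the other levels are single points on those structures. How high is the climb to the saddle point, and where does the ring lie in energy against the open chain? How much do both numbers move when the level is changed? One convention comes ahead of the numbers: unless something else is named, an energy here is an electronic energy at B3LYP-D3(BJ)/def2-SVP in the gas phase, and a barrier is counted from the minimum at the reactant end of the path. For the ring closure the calculation gives a barrier of 32.8 kcal/mol in electronic energy above the minimum at the reactant end of the path at B3LYP-D3(BJ)/def2-SVP in the gas phase. Between open chain and ring it gives a reaction energy of 11.8 kcal/mol in electronic energy between the minima at the two ends of the path at B3LYP-D3(BJ)/def2-SVP in the gas phase.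

The next functional is taken with its own basis set, and here the calculation gives a barrier of 34.5 kcal/mol in electronic energy above the minimum at the reactant end of the path at M06-2X/def2-TZVP//B3LYP-D3(BJ)/def2-SVP in the gas phase. Set against the level of the geometry, going from B3LYP-D3(BJ)/def2-SVP to M06-2X/def2-TZVP//B3LYP-D3(BJ)/def2-SVP, in electronic energy in the gas phase, raises the barrier, counted from the minimum at the reactant end of the path, by 1.7 kcal/mol. The ring closure then comes with a reaction energy of 10.1 kcal/mol in electronic energy between the minima at the two ends of the path at M06-2X/def2-TZVP//B3LYP-D3(BJ)/def2-SVP in the gas phase.

The remaining functional uses the same basis set as the one just named, and the calculation gives a barrier of 33.4 kcal/mol in electronic energy above the minimum at the reactant end of the path at ωB97M-V/def2-TZVP//B3LYP-D3(BJ)/def2-SVP in the gas phase. For the two ends of the path it gives a reaction energy of 8.7 kcal/mol in electronic energy between the minima at the two ends of the path at ωB97M-V/def2-TZVP//B3LYP-D3(BJ)/def2-SVP in the gas phase. As for the shift, going from B3LYP-D3(BJ)/def2-SVP to ωB97M-V/def2-TZVP//B3LYP-D3(BJ)/def2-SVP, in electronic energy in the gas phase, moves the barrier, counted from the minimum at the reactant end of the path, by 0.6 kcal/mol, which counts as about the same.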